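`CC[C:7]1=[CH:2][C@H:9]2[CH2:11][CH2:1][C@@H:8]1[C:10](C#N)=[C:4]2C#N`

Cyano groups sit on C10 and C4 and an ethyl group on C7, and these three carbons stand next to the bridgehead carbons C8 and C9, each of which carries one hydrogen: `CC[C:7]1=[CH:2][C@H:9]2[CH2:11][CH2:1][C@@H:8]1[C:10](C#N)=[C:4]2C#N>>CC[c:7]1[cH:2][cH:9][c:4](C#N)[c:10](C#N)[cH:8]1.[CH2:11]=[CH2:1]`. As drawn, from left to right, this step is a retro-Diels-Alder loss of an alkene from a bicyclooctadiene to an arene. The reactant `CC[C:7]1=[CH:2][C@H:9]2[CH2:11][CH2:1][C@@H:8]1[C:10](C#N)=[C:4]2C#N` is a single bicyclic molecule with eight ring carbons and three two-carbon bridges. C11 and C1 make up the saturated bridge, C2-C7 is the double-bonded bridge with the ethyl group on C7, and C10-C4 is the double-bonded bridge with its two cyano groups. The product side holds two molecules: the arene `CC[c:7]1[cH:2][cH:9][c:4](C#N)[c:10](C#N)[cH:8]1`, with one six-membered ring that carries the ethyl group and both cyano groups, and ethene `[CH2:11]=[CH2:1]`. Two carbon-carbon bonds are gone on the product side: C9-C11 breaks at one bridgehead and C8-C1 breaks at the other. The two methylene carbons make up the ethene, in which C1-C11 rises to a double bond. C8 and C9 become ring carbons of the arene. C9-C2, C9-C4, C7-C8 and C8-C10, drawn single in the reactant, each gain double-bond character in that ring. C2-C7 and C10-C4, drawn double in the reactant, are ring bonds of the arene on the product side. In this class one molecule becomes two; the geometries, the harmonic frequencies and the energies all come from one level, B3LYP-D3(BJ)/def2-SVP in the gas phase; for both reaction energies the reactant side's energy is taken off the product side's: a difference between the separate, relaxed molecules of the two sides. In electronic energy the reaction energy is 4.2 kcal/mol, with zero-point energy -0.6 kcal/mol: this step's correction comes to -4.8 kcal/mol. Every vibration keeps some energy even at absolute zero, its zero-point energy; two molecules made from one have fewer vibrations together than the one had. Taking every class together, over 8,144 computed steps in which one molecule becomes two, none larger than 24 non-hydrogen atoms, the corrections have their median at -3.8 kcal/mol; -5.0 kcal/mol to -2.4 kcal/mol holds four in five; for any such step of a class not counted here: take 3.8 kcal/mol off its electronic reaction energy; margin 1.4 kcal/mol. Set apart as this class, 149 counted steps show a median correction of -4.4 kcal/mol, with -4.9 kcal/mol to -3.6 kcal/mol for four in five; this step lies inside that range. For a further step of the class: take 4.4 kcal/mol off its electronic reaction energy to obtain the one with zero-point energy; margin 0.8 kcal/mol (how far that range reaches from its median); the two margins come from how far the corrections scatter; the error of the level itself is in neither. The coarser rule, worked on this step, gives 0.4 kcal/mol where the calculation has -0.6 kcal/mol: 1.0 kcal/mol apart, inside the coarser rule's margin of 1.4 kcal/mol. With the class's median instead, 4.2 kcal/mol less 4.4 kcal/mol makes -0.2 kcal/mol, 0.4 kcal/mol away from the computed -0.6 kcal/mol, inside the class's margin of 0.8 kcal/mol; here the class's rule comes nearer.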